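How high is the barrier of this step, and where is it counted from?

Start with the drawing: `FC[C:5]#[CH:4].C[BH:9]C>>C[B:9](C)/[CH:4]=[CH:5]/CF`. C4 is the end of the alkyne and carries one hydrogen. C5 carries the fluoromethyl group. B9 carries two methyl groups beside H9. C4-B9 forms, C5-H9 forms, and B9-H9 breaks. The step drawn here, read from left to right, is a hydroboration of an alkyne by a free monomeric borane, boron and hydrogen adding to one side over four centres.

Before any number, look at what the structures alone suggested to a forecaster. The forecaster reasoned that the fluoromethyl group on C5 would make the alkyne a poorer donor toward boron, and that this should nudge the barrier upward. It thought the two methyl groups on boron would push the barrier the same way. The forecaster also assumed that the transition state would be reached with slight distortion of either partner. For the whole step the forecaster reasoned that the weak second pi bond and the boron-hydrogen bond would be traded for a strong carbon-boron bond and a carbon-hydrogen bond. It expected the step to run strongly downhill.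

Now the convention for what follows: barriers are counted from the separated molecules; unless something else is named they are given in electronic energy, in the gas phase, at ωB97M-V/def2-TZVP//B3LYP-D3(BJ)/def2-SVP. One saddle point can carry several correct numbers, so let us take them one at a time. The calculation places this one at a barrier of 2.4 kcal/mol in electronic energy above the separated molecules at ωB97M-V/def2-TZVP//B3LYP-D3(BJ)/def2-SVP in the gas phase. For the barrier itself, the blind forecast of 7.0 kcal/mol for the barrier in electronic energy above the separated molecules at ωB97M-V/def2-TZVP//B3LYP-D3(BJ)/def2-SVP in the gas phase lies 4.6 kcal/mol over the calculated value.

Zero-point energy is the vibrational energy that a molecule keeps even in its lowest state. With that term included, the climb is a barrier of 4.4 kcal/mol in electronic energy with zero-point energy above the separated molecules at ωB97M-V/def2-TZVP//B3LYP-D3(BJ)/def2-SVP in the gas phase. Enthalpy comes next, with a barrier of 3.5 kcal/mol in enthalpy above the separated molecules at ωB97M-V/def2-TZVP//B3LYP-D3(BJ)/def2-SVP in the gas phase. The step to free energy brings a barrier of 16.2 kcal/mol in free energy (harmonic, 1 atm) above the separated molecules at ωB97M-V/def2-TZVP//B3LYP-D3(BJ)/def2-SVP in the gas phase. Treating the low modes after Grimme yields a barrier of 16.5 kcal/mol in free energy (low modes after Grimme, 1 atm) above the separated molecules at ωB97M-V/def2-TZVP//B3LYP-D3(BJ)/def2-SVP in the gas phase. The standard state is the remaining choice, and there we find a barrier of 14.3 kcal/mol in free energy (harmonic, 1 M) above the separated molecules at ωB97M-V/def2-TZVP//B3LYP-D3(BJ)/def2-SVP in the gas phase. Both choices at once give a barrier of 14.6 kcal/mol in free energy (low modes after Grimme, 1 M) above the separated molecules at ωB97M-V/def2-TZVP//B3LYP-D3(BJ)/def2-SVP in the gas phase.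

Every barrier so far stands on the separated molecules. The two partners also form a complex at the reactant end of the path, and that minimum is a starting point of its own. From there the climb is a barrier of 6.1 kcal/mol in electronic energy above the complex of the two partners at ωB97M-V/def2-TZVP//B3LYP-D3(BJ)/def2-SVP in the gas phase. The same saddle point also shows a barrier of 9.5 kcal/mol in free energy (harmonic, 1 atm) above the complex of the two partners at ωB97M-V/def2-TZVP//B3LYP-D3(BJ)/def2-SVP in the gas phase. Counted from the complex of the two partners the barrier in electronic energy at B3LYP-D3(BJ)/def2-SVP in the gas phase is 5.5 kcal/mol higher than counted from the separated molecules. Keep basis-set superposition in mind: with a double-zeta basis, partners that sit close use each other's basis functions, so the complex and the saddle point both come out a few kcal/mol too low relative to the separated molecules.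

Where does the step lead? The two sides differ by a reaction energy of -53.6 kcal/mol in electronic energy between the separate, relaxed molecules of the two sides at ωB97M-V/def2-TZVP//B3LYP-D3(BJ)/def2-SVP in the gas phase. The path spans a reaction energy of -49.1 kcal/mol in electronic energy between the minima at the two ends of the path at ωB97M-V/def2-TZVP//B3LYP-D3(BJ)/def2-SVP in the gas phase. Its second value is a reaction energy of -50.7 kcal/mol in electronic energy between the minima at the two ends of the path at B3LYP-D3(BJ)/def2-SVP in the gas phase. On the energy of the whole step, the blind forecast of -37.0 kcal/mol for the reaction energy in electronic energy between the separate, relaxed molecules of the two sides at ωB97M-V/def2-TZVP//B3LYP-D3(BJ)/def2-SVP in the gas phase lies 16.6 kcal/mol over the calculated value.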